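`O=[N+]([O-])/[CH:7]=[CH:4]/[CH:1]=[CH2:6].C[C:3](C)=[CH:8]C=O`

A nitro group stands on C7 of `O=[N+]([O-])/[CH:7]=[CH:4]/[CH:1]=[CH2:6]`, and the other end of that chain of four carbons, C6, is a methylene end. Two methyl groups stand on C3 of `C[C:3](C)=[CH:8]C=O`, and C8 beside it carries the formyl group. The step as drawn is `O=[N+]([O-])/[CH:7]=[CH:4]/[CH:1]=[CH2:6].C[C:3](C)=[CH:8]C=O>>C[C:3]1(C)[C@H:7]([N+](=O)[O-])[CH:4]=[CH:1][CH2:6][C@@H:8]1C=O`.

Which bonds change? C6-C8 forms and C7-C3 forms, so a ring of six carbons closes. C4-C7 drops to a single bond, C6-C1 drops to a single bond, C8-C3 drops to a single bond, and C1-C4 rises to a double bond. The step drawn here, read from left to right, is a Diels-Alder reaction. The transition state found is endo, with the formyl group as reference, and s-cis at the carbonyl group on C8.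

What should such a step cost, and what should it return? The forecaster reasoned that the nitro group would pull electron density out of the diene and lower its reactivity toward a dienophile that was itself electron-poor. It judged it demanding to join a nitro-bearing carbon to a carbon that was turning quaternary. The forecaster thought polar help would be weak with neither partner a good donor. It concluded that the barrier would stand above that of a typical activated cycloaddition. The forecaster expected the exchange of double bonds for single bonds to pay well. It reasoned that gauche and eclipsing contacts around the quaternary carbon would eat into that gain, and that the nitro group would lose its conjugation with the alkene.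

How high is the saddle point? Unless something else is named, an energy here is an electronic energy at ωB97M-V/def2-TZVP on geometries from B3LYP-D3(BJ)/def2-SVP in the gas phase and a barrier is counted from the separated molecules. The calculation arrives at a barrier that comes to 19.5 kcal/mol in electronic energy above the separated molecules at ωB97M-V/def2-TZVP//B3LYP-D3(BJ)/def2-SVP in the gas phase. The blind forecast of 27.0 kcal/mol for the barrier in electronic energy above the separated molecules at ωB97M-V/def2-TZVP//B3LYP-D3(BJ)/def2-SVP in the gas phase proved 7.5 kcal/mol too high.

Does that figure depend on the level of theory? Level after level on the same structures (the saddle point and the minima on both sides, from B3LYP-D3(BJ)/def2-SVP), the barrier in electronic energy above the separated molecules in the gas phase reads 12.4 kcal/mol at B3LYP-D3(BJ)/def2-SVP, 14.2 kcal/mol at M06-2X/6-31G(d), 18.2 kcal/mol at M06-2X/def2-TZVP, 19.1 kcal/mol at ωB97X-D/6-311+G(d,p) and 19.5 kcal/mol at ωB97M-V/def2-TZVP. Each shift can also be counted against the level of the geometry. In electronic energy in the gas phase, the change from B3LYP-D3(BJ)/def2-SVP to M06-2X/6-31G(d)//B3LYP-D3(BJ)/def2-SVP raises the barrier, counted from the separated molecules, by 1.8 kcal/mol. Next, in electronic energy in the gas phase, the change from B3LYP-D3(BJ)/def2-SVP to M06-2X/def2-TZVP//B3LYP-D3(BJ)/def2-SVP raises the barrier, counted from the separated molecules, by 5.8 kcal/mol. Likewise, in electronic energy in the gas phase, the change from B3LYP-D3(BJ)/def2-SVP to ωB97X-D/6-311+G(d,p)//B3LYP-D3(BJ)/def2-SVP raises the barrier, counted from the separated molecules, by 6.7 kcal/mol.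

Where does the step lead?

The step closes with a reaction energy of -37.4 kcal/mol in electronic energy between the minima at the two ends of the path at ωB97M-V/def2-TZVP//B3LYP-D3(BJ)/def2-SVP in the gas phase. The calculation also holds a reaction energy of -30.7 kcal/mol in electronic energy between the minima at the two ends of the path at B3LYP-D3(BJ)/def2-SVP in the gas phase. The step has a reaction energy of -42.1 kcal/mol in electronic energy between the separate, relaxed molecules of the two sides at ωB97M-V/def2-TZVP//B3LYP-D3(BJ)/def2-SVP in the gas phase. The blind forecast of -28.0 kcal/mol for the reaction energy in electronic energy between the separate, relaxed molecules of the two sides at ωB97M-V/def2-TZVP//B3LYP-D3(BJ)/def2-SVP in the gas phase proved 14.1 kcal/mol too high.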